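Chlorine atoms and the edges of fused rings sit beside the central bond in all three of these molecules, and that neighbourhood is what I want you to look at. In each the step is a rotation around the bond between two aromatic rings, through the flat form. The figures in this note all have a single origin. A neural network potential named OrbMol v2 yielded both geometries and energies.

The first is compound P, `[c:8]12[c:4](-[c:3]3[c:7](ccc[c:1]3Cl)[Cl:5])[n+:6](ccc1c(cc(n2)-c1cccnc1)-c1ccc(cc1Cl)F)[O-:2]`, built on a pair of fused six-membered rings, each holding a nitrogen. Out on the far edge of that pair hang a pyridine ring and a benzene ring carrying fluorine and chlorine, while the ring that turns is a benzene ring of its own. Around C4-C3 of compound P, C8 belongs to a fused ring, N6 bears an N-oxide oxygen, C7 bears a chlorine and C1 bears a chlorine. Going through the plane brings N6 of compound P past C7 and C8 past C1.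

The second is compound Q, `O=c1[nH]c([n:12][c:11]2[n:15]([n:16]c(C#N)c21)-[c:9]1[c:10](cc(Cl)c[c:14]1[Cl:13])Cl)C`, where a benzene ring with three chlorines sits on a nitrogen of a five-membered ring. That five-membered ring carries a nitrile and is fused to a six-membered ring holding a methyl group and a carbonyl. Around N15-C9 of compound Q, C10 bears a chlorine, C14 bears a chlorine, C11 belongs to a fused ring and N16 is bare. Going through the plane brings C11 of compound Q past C14 and N16 past C10.

The third is compound R, `N1(CCCNCC1)c1[n:19][c:22]([c:18](cc1)Cl)-[n:17]1[c:23]2[cH:20]ccnc2[nH][c:21]1=O`, where a pyridine ring sits on a nitrogen of a five-membered cyclic urea, itself fused to a second pyridine ring. A seven-membered ring with two nitrogens hangs from the far side of the turning pyridine. Next to the axis of compound R, C21 bears a carbonyl oxygen, C23 belongs to a fused ring, N19 is bare and C18 bears a chlorine. Going through the plane brings C23 of compound R past N19 and C21 past C18.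

How do the three barriers rank?

Walk each one over the top before reading any energy, with the drawing in front of you. The twist about C4-C3 of compound P moves from about 80° through 8° at the saddle point to about 80°. On the edge where N6 of compound P faces C7, the closest contact at the saddle point is O2···Cl5 at 2.61 Å. Now take the second drawing along the same path. The angle between the two ring planes of compound Q goes from about 85° in the first minimum to 5° in the transition structure and to about 85° in the second minimum. At the transition state, where C11 of compound Q meets C14, N12···Cl13 is down to 2.79 Å. The third drawing finishes the walk. At the saddle point the angle between the two ring planes of compound R comes to 3°; it is about 55° in the first minimum and about 55° in the second minimum. At the transition state, where C23 of compound R meets N19, H20···N19 is down to 2.29 Å.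

Now for the energies. The scale is gas-phase electronic energy, from the starting form. The calculation gives a barrier of 43.4 kcal/mol for compound P, alongside a barrier of 30.0 kcal/mol for compound Q. At the other end of the list it gives a barrier of 14.2 kcal/mol for compound R. One starting conformer of each molecule was followed. The end minus the start of compound P comes to 0.2 kcal/mol, and the two count as level. The end minus the start of compound Q is 0.0 kcal/mol, too little to call one the lower. The end minus the start of compound R comes to 0.2 kcal/mol, and the two count as level. The barriers rise in the order compound R, compound Q, compound P. Keep the whole drawings beside these figures as you read them. The molecules differ in more than the groups beside the axis. A further note concerns the path itself. Each molecule has one located transition state here, and others may exist. Last, a word on where the energies come from. The potential aims to copy ωB97M-V with def2-TZVPD.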